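I start with what is drawn. The acetyl member is `C/[N+:9]([CH2-:2])=[CH:3]/[C:1](C)=[O:5].CC[C:6]#[CH:10]>>CC[C:6]1=[CH:10][CH2:2][N:9](C)[C@@H:3]1[C:1](C)=[O:5]`. In `C/[N+:9]([CH2-:2])=[CH:3]/[C:1](C)=[O:5]`, N9 carries a formal positive charge and a methyl group. N9 is joined to C2, a methylene end with a formal negative charge. N9 is also double-bonded to C3. C3 carries one hydrogen and the acetyl group. The alkyne is `CC[C:6]#[CH:10]`, with an ethyl group on C6 and a hydrogen on C10. Two bonds form: C3-C6 and C2-C10. The triple bond C6-C10 becomes a double bond in the product, and the double bond C3-N9 becomes a single bond. The product `CCC1=CCN(C)[C@@H]1C(C)=O` has a five-membered ring.

Now the second member. The vinyl member starts from `C=C/[CH:3]=[N+:9](/C)[CH2-:2]`, and its alkyne is the same. I pin down the one change: a vinyl group replaces the acetyl group on C3. C3 is itself an atom that gains a bond.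

What would the structures lead one to expect? The forecaster reasoned that the acetyl group would draw negative charge onto O5. It reasoned that this should lower the filled orbital and weaken the interaction with the alkyne. The forecaster expected that forming C3-C6 would break a valuable conjugation. The forecaster thought that the vinyl group would stabilise the anionic character far less and would even raise that orbital somewhat. It concluded that the vinyl member should have the lower barrier, and it guessed a size for the gap.

For the numbers, what follows is electronic energy at ωB97M-V/def2-TZVP on geometries from B3LYP-D3(BJ)/def2-SVP in the gas phase wherever nothing else is named, with each barrier counted from the separated molecules. As for the direction, the blind forecast that the vinyl member would have the lower barrier holds: the barrier in electronic energy above the separated molecules at ωB97M-V/def2-TZVP//B3LYP-D3(BJ)/def2-SVP in the gas phase for the vinyl member, 1.8 kcal/mol, is lower than that for the acetyl member, 7.2 kcal/mol. The blind forecast of 2.0 kcal/mol for the gap by which the vinyl member would lie below the other, both barriers taken in electronic energy above the separated molecules at ωB97M-V/def2-TZVP//B3LYP-D3(BJ)/def2-SVP in the gas phase, came out 3.4 kcal/mol too small. Set side by side, the barrier in electronic energy above the separated molecules at ωB97M-V/def2-TZVP//B3LYP-D3(BJ)/def2-SVP in the gas phase of the vinyl member lies 5.4 kcal/mol below that of the acetyl member.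

Next I go to the two transition states. Bond orders are Wiberg bond orders in the IAO basis, at B3LYP-D3(BJ)/def2-SVP. The changed group sits on C3. The bond I ask about now is C3-C6. C3-C6 at the transition state of the acetyl member, 2.59 Å, is shorter than that bond at the transition state of the vinyl member, 2.65 Å. Then comes the other forming bond, C2-C10. C2-C10 at the transition state of the acetyl member, 2.24 Å, is shorter than that bond at the transition state of the vinyl member, 2.31 Å.

I also compare the two distances inside each member. C2-C10 at the transition state of the acetyl member, 2.24 Å, is shorter than C3-C6, 2.59 Å. For the other member, C3-C6 at the transition state of the vinyl member, 2.65 Å, is longer than C2-C10, 2.31 Å.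

How far has each forming bond come? The two members are about the same in the share of its change in bond order that C3-C6 has made and the share of its change in bond order that C2-C10 has made, all at the transition state. Where on the path do these saddle points sit? The transition state is early in both members.

I still need the end of the step. The reaction energy in electronic energy between the separate, relaxed molecules of the two sides at ωB97M-V/def2-TZVP//B3LYP-D3(BJ)/def2-SVP in the gas phase for the acetyl member, -71.4 kcal/mol, is higher than that for the vinyl member, -82.0 kcal/mol.

Does the barrier go along with the C2-C10 distance at the transition state?

In this pair the lower barrier in electronic energy above the separated molecules at ωB97M-V/def2-TZVP//B3LYP-D3(BJ)/def2-SVP in the gas phase goes with the longer C2-C10 distance at the transition state.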